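`COc1cccc([C:5]2=[C:7](Cl)[C@@H:4]3CC[C@H:9]2[C:6]3=[O:2])c1`

The ketone carbon C6 stands as a one-carbon bridge between two ring-junction carbons, C4 and C9, each of which carries one hydrogen. C4 is bonded to C7, which bears a chlorine atom, and C9 is bonded to C5, which bears a phenyl ring with a methoxy group meta to the point of attachment. C5 and C7 are joined by a carbon-carbon double bond, and a chain of two methylene groups links C4 and C9 on the other side. The reaction as drawn is `COc1cccc([C:5]2=[C:7](Cl)[C@@H:4]3CC[C@H:9]2[C:6]3=[O:2])c1>>COc1cccc([C:5]2=[CH:9]CC[CH:4]=[C:7]2Cl)c1.[C-:6]#[O+:2]`. Take away the carbonyl bridge and a six-membered carbon ring remains. Two bonds break, C4-C6 and C9-C6, and C6 leaves with O2 as carbon monoxide, drawn with a triple bond, a negative formal charge on carbon and a positive one on oxygen. The bonding inside the ring rearranges: C4-C7 rises to a double bond, C5-C9 rises to a double bond, and C7-C5 drops to a single bond. The product ring is therefore a cyclohexadiene whose two double bonds are joined through C7-C5, with C5 and C7 at the inner positions of the diene and C4 and C9 at its outer ends. The chlorine atom and the methoxyphenyl group stay on the carbons that bore them, and the two methylene groups and the phenyl ring are carried through unchanged. What remains is the height of the barrier to this loss of carbon monoxide.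

Each number in a solvent rests on single points at the gas-phase geometries, in electronic energy at B3LYP-D3(BJ)/def2-SVP, and is set against the gas phase; the barrier is counted from the minimum at the reactant end of the path; up to 0.5 kcal/mol counts as about the same. The calculation finds a barrier of 35.8 kcal/mol in the gas phase. Both bonds that break share the carbonyl carbon C6. With the conductor-like model, acetonitrile raises the barrier by 1.3 kcal/mol; toluene raises it by 0.7 kcal/mol. With SMD, acetonitrile raises the barrier by 2.4 kcal/mol; toluene raises it by 2.0 kcal/mol. Between the conductor-like model and SMD the barrier differs most for toluene: by 1.3 kcal/mol, SMD's being the higher. The charges are IAO charges. The labelled atoms as drawn are C4, C5, C6, C7, C9 and O2: C4-C6 and C9-C6 break, C4-C7 rises to a double bond, C5-C9 rises to a double bond, C7-C5 drops to a single bond, and C6-O2 is drawn as a triple bond in the product. The labelled atoms bear 0.40 e less charge, whatever its sign, at the transition state than at the reactant end of the path. Take 100 steps computed alike whose labelled atoms bear over 0.10 e less charge, signs aside, at the transition state: acetonitrile in the conductor-like model lowers the barrier in 31 of them, leaves it about the same in 36 and raises it in 33; this step is among the 33 with the higher barrier; in SMD acetonitrile raises this step's barrier.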